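`CC/[C:6](C)=[S+:7]/[O-:8].COC(=O)[CH:2]=[CH2:4]`

Start with the ring of five atoms in which the bonds change: C6, S7, O8, C4 and C2. You can find all five in the reaction as drawn: `CC/[C:6](C)=[S+:7]/[O-:8].COC(=O)[CH:2]=[CH2:4]>>CC[C@@:6]1(C)[S:7][O:8][CH2:4][C@@H:2]1C(=O)OC`. As drawn, from left to right, this step is a 1,3-dipolar cycloaddition of a sulfine (a thiocarbonyl oxide) to an alkene.

Read the left side with me. What does the sulfine bring? It brings C6, which carries a methyl group and an ethyl group and is double-bonded to S7, and S7 in turn carries O8. The formal charges sit on that pair: plus on S7, minus on O8. And the other molecule? C2 and C4 share a double bond. C2 carries the ester group, and C4 is a methylene end.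

Now the right side. C6 is joined to C2 and O8 is joined to C4, so two bonds form, C6-C2 and O8-C4, and a ring closes. Walk round it yourself: C6, S7, O8, C4, C2, and back to C6. C6-S7 drops to a single bond, and so does C2-C4. C6 and C2 each carry four different groups, and the drawn product has no formal charges.

That is what the drawing tells you. The path itself takes numbers. Two conventions come in here. Energies are given in electronic energy at B3LYP-D3(BJ)/def2-SVP in the gas phase, unless something else is named, and a barrier is counted from the complex of the two partners. Next, the bond orders are of Wiberg's kind, in the IAO basis and the charges are IAO charges.

Follow the reaction from the reactant end. Where does the transition state lie? The transition state comes at 48% of the stretch of the path in which the bonds change, and judged by how far the bond changes have come, the transition state is early. How high is it? The climb to it comes to a barrier of 17.0 kcal/mol in electronic energy above the complex of the two partners at B3LYP-D3(BJ)/def2-SVP in the gas phase. The calculation also has a barrier of 24.7 kcal/mol in electronic energy above the complex of the two partners at ωB97M-V/def2-TZVP//B3LYP-D3(BJ)/def2-SVP in the gas phase. Its shape in the calculation is exo, with the ester carbonyl group s-trans to the C2-C4 double bond and the reacting atoms in a ring of five.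

Now keep your eye on the pair C6 and C2 and the pair O8 and C4. 49% into the stretch of the path in which the bonds change, the electronic energy at B3LYP-D3(BJ)/def2-SVP in the gas phase stands at 16.9 kcal/mol above the complex of the two partners; C6-C2 is 2.40 Å long (bond order 0.31), O8-C4 is 1.94 Å long (0.47).

Do the two new bonds change together, or one after the other? Along the path the bonds change in one stage. O8-C4 reaches half of its change at 50% of the stretch of the path in which the bonds change, and C6-C2 reaches half of its change at 62% of that stretch.

Return to C6-C2 and O8-C4. 100% into the stretch of the path in which the bonds change, the electronic energy at B3LYP-D3(BJ)/def2-SVP in the gas phase stands at 17.7 kcal/mol below the complex of the two partners; C6-C2 is 1.76 Å long (bond order 0.87), O8-C4 is 1.44 Å long (0.95).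

The point at 100% of that stretch is not the path's end: its energy stands 9.3 kcal/mol above the minimum at the product end of the path. The step has a -27.0 kcal/mol reaction energy in electronic energy between the minima at the two ends of the path at B3LYP-D3(BJ)/def2-SVP in the gas phase. Oxidised sulfur needs a larger basis than def2-SVP. With the geometries unchanged, a better level, ωB97M-V/def2-TZVP, gives this step a reaction energy of -23.4 kcal/mol.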